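`C[CH:3]=[CH2:7].N#Cc1cccc([C:10](=[O:8])[O:5][OH:6])c1`

Three bonds have to be made, C7-O6, C3-O6 and H6-O8, and two have to be broken, O6-H6 and O6-O5, in the step `C[CH:3]=[CH2:7].N#Cc1cccc([C:10](=[O:8])[O:5][OH:6])c1>>C[C@H:3]1[CH2:7][O:6]1.N#Cc1cccc([C:10]([OH:8])=[O:5])c1`. As drawn, from left to right, this step is an epoxidation of an alkene by a peracid (the Prilezhaev reaction). In the alkene `[CH2:7]=[CH:3]C`, C3 carries the methyl group and C7 is the methylene end of the double bond. In the peracid `N#Cc1cccc([C:10](=[O:8])[O:5][OH:6])c1`, C10 stands on the benzene ring, meta to the cyano group, and carries two oxygens: O8, drawn as the carbonyl oxygen, and O5, which links C10 to O6. O6 is the outer oxygen of the peroxy group and carries H6. The product `C[C@H:3]1[CH2:7][O:6]1` has a three-membered ring. In that ring O6 is bonded to both C3 and C7, and C7-C3 drops to a single bond. The other product `N#Cc1cccc([C:10](=[O:5])[OH:8])c1` holds the former H6 on O8. O5-C10 rises to a double bond, and C10-O8 drops to a single bond. The hydrogen H6 thus moves from one oxygen of the peracid to another, and O6 passes from the peracid to the alkene.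

Two conventions apply from here on. Unless something else is named, an energy here is an electronic energy at B3LYP-D3(BJ)/def2-SVP in the gas phase and a barrier is counted from the complex of the two partners. By bond order is meant the Wiberg bond order in the IAO basis. The atom to look at is O6, which has to bond to C7 and C3 and part from O5 and H6. In the calculation, 27% into the stretch of the path in which the bonds change, the electronic energy at B3LYP-D3(BJ)/def2-SVP in the gas phase stands at 15.9 kcal/mol above the complex of the two partners; C7-O6 is 2.19 Å long (bond order 0.21), C3-O6 is 2.22 Å long (0.18), H6-O8 is 1.67 Å long (0.13), O6-H6 is 1.00 Å long (0.73), O6-O5 is 1.71 Å long (0.67). Where does the transition state lie? The transition state lies at 38% of the stretch of the path in which the bonds change. How high does it stand? The computed climb comes out as a 17.1 kcal/mol barrier at B3LYP-D3(BJ)/def2-SVP in the gas phase, in electronic energy, above the complex of the two partners. Beside it stands a 25.2 kcal/mol barrier at ωB97M-V/def2-TZVP//B3LYP-D3(BJ)/def2-SVP in the gas phase, in electronic energy, above the complex of the two partners. How far have the bond changes come at that point? Judged by how far the bond changes have come at the transition state, 27% on average (under 40% early, over 60% late), the transition state is early; the per cent of the stretch says where it lies on the way, which is another measure.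

Do the bonds change together or one after the other? Along the path O6-O5 changes before H6-O8, and along the path C7-O6 changes before O6-H6. Along the path H6-O8 and O6-H6 change together. The path runs in one stage. The atom to look at now is H6, which has to pass from O6 to O8. On the computed path, 98% into the stretch of the path in which the bonds change, the electronic energy at B3LYP-D3(BJ)/def2-SVP in the gas phase stands at 31.3 kcal/mol below the complex of the two partners; C7-O6 is 1.53 Å long (bond order 0.90), C3-O6 is 1.61 Å long (0.83), H6-O8 is 1.05 Å long (0.66), O6-H6 is 1.55 Å long (0.19), O6-O5 is 2.31 Å long (0.02). At 98% of that stretch the path is not yet at its end: the energy there lies 26.0 kcal/mol above the minimum at the product end of the path. For the step the calculation arrives at a -57.3 kcal/mol reaction energy at B3LYP-D3(BJ)/def2-SVP in the gas phase, in electronic energy, between the minima at the two ends of the path.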